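The question is how high the barrier of the step `C/[CH:5]=[CH:3]/[CH:7]=[CH2:9].CCOC(=O)[C:6]#[C:2]C(F)(F)F>>CCOC(=O)[C:6]1=[C:2](C(F)(F)F)[C@@H:5](C)[CH:3]=[CH:7][CH2:9]1` is, and what that figure depends on.

Read from the structures, the diene `[CH2:9]=[CH:7]/[CH:3]=[CH:5]/C` carries a methyl group on C5, and its other end, C9, is a methylene end. C3 and C7 between them carry only hydrogen. On the alkyne `CCOC(=O)[C:6]#[C:2]C(F)(F)F`, C6 bears the ester group and C2 bears the trifluoromethyl group. Two bonds form, C9-C6 and C5-C2, and a ring of six atoms closes. C7-C3 rises to a double bond, while C9-C7 and C3-C5 drop to single bonds and C6-C2 drops to a double bond. C5 is a stereocentre in the product `CCOC(=O)C1=C(C(F)(F)F)[C@@H](C)C=CC1`.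

As drawn, from left to right, this step is a Diels-Alder reaction with an alkyne as the dienophile.

Turning an acyl group about its bond to the alkyne carbon can give more than one saddle point, and only one of them is given here, so its barrier is not shown to be the lowest; in a check of twelve reactions of ester and ketone alkynes (b3lyp-d3bj with def2-svp, three starts each, one group turned) two or three were found, the next about as high as the lowest on ten.

From the structures one would expect the ester and trifluoromethyl groups to pull electron density out of the triple bond, and that should lower its acceptor orbital and the barrier. The forecaster reasoned that the methyl-bearing diene would be a good donor to that orbital. The forecaster thought that the linear alkyne would have to bend on the way to the saddle point, and that this would work against the gain. The methyl group on C5 was thought to hinder one forming bond. The forecaster concluded that the doubly activated alkyne and the methylated diene would outweigh these costs. The forecaster reasoned that the alkyne would give up its weak second pi bond and that two sigma bonds would replace two pi bonds. It expected a negative reaction energy from that trade.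

For what follows, unless something else is named, an energy here is an electronic energy at ωB97M-V/def2-TZVP on geometries from B3LYP-D3(BJ)/def2-SVP in the gas phase and a barrier is counted from the separated molecules. The calculation arrives at a 14.3 kcal/mol barrier at ωB97M-V/def2-TZVP//B3LYP-D3(BJ)/def2-SVP in the gas phase, in electronic energy, above the separated molecules. The blind forecast of 21.0 kcal/mol for the barrier in electronic energy above the separated molecules at ωB97M-V/def2-TZVP//B3LYP-D3(BJ)/def2-SVP in the gas phase turned out 6.7 kcal/mol too high.

That figure is one kind of energy among several for this saddle point. Zero-point energy comes in next, with a 15.7 kcal/mol barrier at ωB97M-V/def2-TZVP//B3LYP-D3(BJ)/def2-SVP in the gas phase, in electronic energy with zero-point energy, above the separated molecules. Enthalpy follows, with a 15.0 kcal/mol barrier at ωB97M-V/def2-TZVP//B3LYP-D3(BJ)/def2-SVP in the gas phase, in enthalpy, above the separated molecules.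

The free energy of activation is the difference in Gibbs free energy between the saddle point and the starting state, the quantity that fixes the rate of a step. The harmonic treatment yields a 29.9 kcal/mol barrier at ωB97M-V/def2-TZVP//B3LYP-D3(BJ)/def2-SVP in the gas phase, in free energy (harmonic, 1 atm), above the separated molecules. Treating the low modes by Grimme's scheme leads to a 30.2 kcal/mol barrier at ωB97M-V/def2-TZVP//B3LYP-D3(BJ)/def2-SVP in the gas phase, in free energy (low modes after Grimme, 1 atm), above the separated molecules. The standard state is the last choice on this ladder. In the molar standard state the harmonic figure becomes a 28.0 kcal/mol barrier at ωB97M-V/def2-TZVP//B3LYP-D3(BJ)/def2-SVP in the gas phase, in free energy (harmonic, 1 M), above the separated molecules. The treatment of low modes in that same standard state yields a 28.3 kcal/mol barrier at ωB97M-V/def2-TZVP//B3LYP-D3(BJ)/def2-SVP in the gas phase, in free energy (low modes after Grimme, 1 M), above the separated molecules.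

All of these count from the separated molecules. From where else can the barrier be counted? The two partners can form a complex at the reactant end of the path, and that minimum is a zero of its own. Counted from there, the saddle point stands at a 17.0 kcal/mol barrier at ωB97M-V/def2-TZVP//B3LYP-D3(BJ)/def2-SVP in the gas phase, in electronic energy, above the complex of the two partners. Free energy from the same zero comes to a 19.6 kcal/mol barrier at ωB97M-V/def2-TZVP//B3LYP-D3(BJ)/def2-SVP in the gas phase, in free energy (low modes after Grimme, 1 M), above the complex of the two partners.

How far apart do the two zeros lie? Counted from the complex of the two partners the barrier in electronic energy at B3LYP-D3(BJ)/def2-SVP in the gas phase is 4.8 kcal/mol higher than counted from the separated molecules. Keep basis-set superposition in mind: with a double-zeta basis, partners that sit close use each other's basis functions, so the complex and the saddle point both come out a few kcal/mol too low relative to the separated molecules.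

Where does the step lead? The ring of the product holds C7-C3 and C6-C2 as its double bonds. The path delivers a reaction energy of -68.1 kcal/mol at ωB97M-V/def2-TZVP//B3LYP-D3(BJ)/def2-SVP in the gas phase, in electronic energy, between the minima at the two ends of the path. The geometries' own level has a reaction energy of -67.0 kcal/mol at B3LYP-D3(BJ)/def2-SVP in the gas phase, in electronic energy, between the minima at the two ends of the path. The two sides show a reaction energy of -71.2 kcal/mol at ωB97M-V/def2-TZVP//B3LYP-D3(BJ)/def2-SVP in the gas phase, in electronic energy, between the separate, relaxed molecules of the two sides. The blind forecast of -48.0 kcal/mol for the reaction energy in electronic energy between the separate, relaxed molecules of the two sides at ωB97M-V/def2-TZVP//B3LYP-D3(BJ)/def2-SVP in the gas phase turned out 23.2 kcal/mol too high.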